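How does this ring nitrone join this cyano ester, and what do I carry over to a further reaction of the same class?

Start with the drawing, `C1C[N+:6]([O-:5])=[CH:7]C1.COC(=O)[C:1]#[N:3]>>COC(=O)[C:1]1=[N:3][C@H:7]2CCC[N:6]2[O:5]1`: the ester group sits directly on C1, and C7 bears one hydrogen and has a ring methylene next to it.

As drawn, from left to right, this step is a 1,3-dipolar cycloaddition of a nitrone to a nitrile.

Let us go through the two molecules patiently. The left-hand molecule is a ring of five atoms: N6, C7 and three methylene carbons. C7 is joined by a double bond to N6, and N6 carries O5 as well as a second ring methylene. The drawing gives N6 a formal positive charge and O5 a formal negative charge. The other molecule is an open chain. C1 is joined by a triple bond to N3, and N3 carries nothing further. The carbon attached to C1 is the carbonyl carbon of the ester group, which also holds a doubly bonded oxygen and a methoxy group.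

Now the changes between those labelled atoms. Two bonds form, one at each end of the nitrone unit: C7-N3 forms, and O5-C1 forms. C7-N6 drops to a single bond, and N3-C1 drops to a double bond. At the saddle point the reacting atoms C1, N3, C7, N6 and O5 form a ring of five atoms.

The product has a new five-membered ring, fused to the original ring at N6 and C7. Its C1 bears the ester group, a double bond to N3 and a single bond to O5. Its C7 is a stereocentre bearing hydrogen, N3, N6 and the ring methylene, and the formal charges are gone.

B3LYP-D3(BJ)/def2-SVP, gas phase, for energies, geometries and harmonic frequencies alike; in this class two molecules meet at the saddle point, and both barriers count from the separated molecules.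

Added here is the change in zero-point energy, the energy that a molecule's vibrations keep even at absolute zero.

In electronic energy 4.0 kcal/mol, with zero-point energy 5.4 kcal/mol: this reaction's correction comes to +1.4 kcal/mol.

49 reactions counted for the class: a median correction of +1.5 kcal/mol, four in five between +1.1 kcal/mol and +1.7 kcal/mol.

For a further reaction of the class: its electronic barrier plus 1.5 kcal/mol, margin 0.4 kcal/mol: enough in at least four of five counted reactions.

Here: 4.0 kcal/mol plus 1.5 kcal/mol makes 5.5 kcal/mol, against 5.4 kcal/mol computed: 0.1 kcal/mol apart, inside the margin.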